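Let us look at what is drawn on the board. The dipole `C[C:9]#[N+:1][O-:2]` carries a methyl group on C9, which is triply bonded to N1, and N1 bears the formal positive charge next to the negatively charged O2. The alkene `C/[CH:8]=[CH:6]\Cl` has a chlorine on C6 and a methyl group on C8, both on the same side of the double bond. Two new bonds are needed: C9-C6 forms and O2-C8 forms. The product `CC1=NO[C@@H](C)[C@H]1Cl` is a ring of five atoms with the chlorine and the methyl group on neighbouring saturated carbons.

What would one say without a computer? The forecaster reasoned that the carbon end of the dipole would be mildly nucleophilic toward the chlorinated carbon, which is probably mistaken, since in a nitrile oxide the carbon is the electrophilic end and the oxygen the nucleophilic one. It reasoned that additions of this kind should need moderate activation, and that a disubstituted cis alkene should push the barrier up somewhat against a terminal one. For the reaction energy, the forecaster argued that trading two pi bonds for two sigma bonds and a ring should release a lot of energy, and that the chlorine and the substituted ring carbons should take back a small part of it.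

Now we need a convention: barriers are counted from the separated molecules; unless something else is named they are given in electronic energy, in the gas phase, at ωB97M-V/def2-TZVP//B3LYP-D3(BJ)/def2-SVP. For the saddle point the calculation finds a barrier in electronic energy above the separated molecules at ωB97M-V/def2-TZVP//B3LYP-D3(BJ)/def2-SVP in the gas phase that comes to 15.1 kcal/mol. On that height, the blind forecast of 16.0 kcal/mol for the barrier in electronic energy above the separated molecules at ωB97M-V/def2-TZVP//B3LYP-D3(BJ)/def2-SVP in the gas phase came out 0.9 kcal/mol too high, which counts as a hit. As for the energy of the whole step, the blind forecast of -44.0 kcal/mol for the reaction energy in electronic energy between the separate, relaxed molecules of the two sides at ωB97M-V/def2-TZVP//B3LYP-D3(BJ)/def2-SVP in the gas phase came out 5.0 kcal/mol too high.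

Next we walk through the kinds of energy. With vibrations in the ground state included, going from electronic energy to electronic energy with zero-point energy at B3LYP-D3(BJ)/def2-SVP in the gas phase moves the barrier, counted from the separated molecules, by 0.9 kcal/mol, which counts as about the same. The enthalpy of activation is the difference in heat content between the saddle point and the starting point, thermal terms included. Here going from electronic energy to enthalpy at B3LYP-D3(BJ)/def2-SVP in the gas phase moves the barrier, counted from the separated molecules, by 0.2 kcal/mol, which counts as about the same. For the free energy, going from electronic energy to free energy (low modes after Grimme, 1 M) at B3LYP-D3(BJ)/def2-SVP in the gas phase raises the barrier, counted from the separated molecules, by 10.9 kcal/mol. At the better energy level we arrive at a barrier in free energy (low modes after Grimme, 1 M) above the separated molecules at ωB97M-V/def2-TZVP//B3LYP-D3(BJ)/def2-SVP in the gas phase that comes to 26.0 kcal/mol.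

Finally, from where do we count? The two partners form a complex on the way, and from there we get a barrier in electronic energy above the complex of the two partners at ωB97M-V/def2-TZVP//B3LYP-D3(BJ)/def2-SVP in the gas phase that comes to 20.1 kcal/mol.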